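Student: How high is the barrier of this step, when one saddle point can be quoted as so many different numbers?

Tutor: Start with the drawing: `C[N+:7](=[CH2:9])[N-:3]C(=O)C(F)(F)F.C/[CH:4]=[CH:2]\OC(F)(F)F>>C[N:7]1[CH2:9][C@@H:4](C)[C@@H:2](OC(F)(F)F)[N:3]1C(=O)C(F)(F)F`. On the left, N7 bears a methyl group and a double bond to the methylene end C9, while N3, with its negative formal charge, carries the trifluoroacetyl group. In the alkene, C4 bears a methyl group and C2 bears the trifluoromethoxy group. The new bonds C9-C4 and N3-C2 form, and C9-N7 and C4-C2 each drop to a single bond. The product holds a five-membered ring with two adjacent nitrogens.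

As drawn, from left to right, this step is a 1,3-dipolar cycloaddition of an azomethine imine to an alkene.

The forecaster reasoned that C9 should be the electron-poor end and C4 the nucleophilic end, and that this pairing should lower the barrier. It expected the trifluoromethoxy group to be a weak donor, and it expected the acyl group on N3 to damp the dipole. It concluded that the barrier would sit somewhat above that of a plain alkoxy partner. The forecaster reasoned that trading two pi bonds for two sigma bonds should make the step run downhill. It expected the lost charge delocalization across the amide to temper that gain.

Now we need a convention: here the level is ωB97M-V/def2-TZVP//B3LYP-D3(BJ)/def2-SVP in the gas phase, energies are told in electronic energy and a barrier is measured from the separated molecules, save where something else is named. On that footing the calculation gives a barrier of 15.6 kcal/mol at ωB97M-V/def2-TZVP//B3LYP-D3(BJ)/def2-SVP in the gas phase, in electronic energy, above the separated molecules. The blind forecast of 17.0 kcal/mol for the barrier in electronic energy above the separated molecules at ωB97M-V/def2-TZVP//B3LYP-D3(BJ)/def2-SVP in the gas phase proved 1.4 kcal/mol too high, which counts as a hit.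

Hold the saddle point fixed and change the kind of energy. Adding zero-point energy brings a barrier of 16.8 kcal/mol at ωB97M-V/def2-TZVP//B3LYP-D3(BJ)/def2-SVP in the gas phase, in electronic energy with zero-point energy, above the separated molecules. Enthalpy comes next, with a barrier of 16.3 kcal/mol at ωB97M-V/def2-TZVP//B3LYP-D3(BJ)/def2-SVP in the gas phase, in enthalpy, above the separated molecules. Free energy with harmonic vibrations then comes out as a barrier of 31.2 kcal/mol at ωB97M-V/def2-TZVP//B3LYP-D3(BJ)/def2-SVP in the gas phase, in free energy (harmonic, 1 atm), above the separated molecules.

The low-mode treatment after Grimme places each vibration's entropy between that of a harmonic oscillator and that of a free rotor, the softer the vibration the closer to the rotor, while zero-point energy and enthalpy stay harmonic. With it the climb stands at a barrier of 31.8 kcal/mol at ωB97M-V/def2-TZVP//B3LYP-D3(BJ)/def2-SVP in the gas phase, in free energy (low modes after Grimme, 1 atm), above the separated molecules. The other standard state gives a barrier of 29.3 kcal/mol at ωB97M-V/def2-TZVP//B3LYP-D3(BJ)/def2-SVP in the gas phase, in free energy (harmonic, 1 M), above the separated molecules. With the low modes after Grimme, that standard state gives a barrier of 29.9 kcal/mol at ωB97M-V/def2-TZVP//B3LYP-D3(BJ)/def2-SVP in the gas phase, in free energy (low modes after Grimme, 1 M), above the separated molecules.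

Next, keep the geometries and change the level. On the geometries optimised at B3LYP-D3(BJ)/def2-SVP, the saddle point's and those of the minima on both sides, the barrier in electronic energy above the separated molecules in the gas phase comes to 8.3 kcal/mol at B3LYP-D3(BJ)/def2-SVP, 14.8 kcal/mol at B3LYP-D3(BJ)/def2-TZVP, 16.6 kcal/mol at M06-2X/def2-TZVP, 17.0 kcal/mol at ωB97X-D/def2-TZVP and 15.6 kcal/mol at ωB97M-V/def2-TZVP. Taken one at a time, going from B3LYP-D3(BJ)/def2-SVP to B3LYP-D3(BJ)/def2-TZVP//B3LYP-D3(BJ)/def2-SVP, in electronic energy in the gas phase, raises the barrier, counted from the separated molecules, by 6.5 kcal/mol. In the same way, going from B3LYP-D3(BJ)/def2-SVP to M06-2X/def2-TZVP//B3LYP-D3(BJ)/def2-SVP, in electronic energy in the gas phase, raises the barrier, counted from the separated molecules, by 8.3 kcal/mol. Likewise, going from B3LYP-D3(BJ)/def2-SVP to ωB97X-D/def2-TZVP//B3LYP-D3(BJ)/def2-SVP, in electronic energy in the gas phase, raises the barrier, counted from the separated molecules, by 8.7 kcal/mol.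

Last comes where the step leads. The path ends with a -38.1 kcal/mol reaction energy at ωB97M-V/def2-TZVP//B3LYP-D3(BJ)/def2-SVP in the gas phase, in electronic energy, between the minima at the two ends of the path. The step also has a -34.2 kcal/mol reaction energy at B3LYP-D3(BJ)/def2-SVP in the gas phase, in electronic energy, between the minima at the two ends of the path. The separated molecules give a -47.0 kcal/mol reaction energy at ωB97M-V/def2-TZVP//B3LYP-D3(BJ)/def2-SVP in the gas phase, in electronic energy, between the separate, relaxed molecules of the two sides. On the reaction energy, the blind forecast of -32.0 kcal/mol for the reaction energy in electronic energy between the separate, relaxed molecules of the two sides at ωB97M-V/def2-TZVP//B3LYP-D3(BJ)/def2-SVP in the gas phase proved 15.0 kcal/mol too high. The path computed for this step runs through the endo saddle point.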